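`CCC[C:3](=[C:4]=[O:5])[C:6](C)=[O:2].[CH:1]#[CH:7]>>CCC[c:3]1[c:4](=[O:5])[cH:7][cH:1][o:2][c:6]1C`

`C[C:6](=[O:2])[C:3](c1ccccn1)=[C:4]=[O:5].[CH:1]#[CH:7]>>C[c:6]1[o:2][cH:1][cH:7][c:4](=[O:5])[c:3]1-c1ccccn1`

Taken from left to right as drawn, the one reaction is a [4+2] cycloaddition of an alpha-oxoketene with an alkyne to a 4H-pyran-4-one and so is the other.

Same in the propyl member and the 2-pyridyl member: the left-hand side is two molecules, an alpha-oxoketene and the alkyne C1-C7 with one hydrogen on each carbon, and the right-hand side is one molecule. In the alpha-oxoketene, C3 is double-bonded to the ketene carbon C4, which carries O5, and singly bonded to C6, the carbon of the acetyl group, whose oxygen is O2. Two bonds form, O2-C1 and C4-C7. They close a six-membered ring of O2, C1, C7, C4, C3 and C6. No bonded pair of atoms comes apart. C3-C4 drops to a single bond, and O2-C6 drops to a single bond. C6-C3 rises to a double bond. C1-C7 is a triple bond on the left-hand side and a double bond on the right-hand side. The one changed group stands on C3: a propyl group in the propyl member, and in the 2-pyridyl member a pyridine ring joined through the ring carbon beside its nitrogen. So on both sides the group sits directly on an atom whose bonds change, and that atom is next to C4 and C6. On the right-hand side, C3 is a ring atom.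

Two reaction energies within 1.0 kcal/mol of each other are too close to call; otherwise the more negative one is named as the lower; neither the kind of energy nor the medium changes: each number is an electronic reaction energy in the gas phase; either member's reaction energy is a difference between the separate, relaxed molecules of the two sides: right-hand side less left-hand side; at neither level is a structure relaxed again: reactants and products stand as optimised at B3LYP-D3(BJ)/def2-SVP.

Taken at B3LYP-D3(BJ)/def2-SVP, the reaction energy is -65.8 kcal/mol in the propyl member's case and -62.9 kcal/mol in the 2-pyridyl member's; the two differ by 2.9 kcal/mol, with the propyl member the lower.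

The reaction energies at ωB97M-V/def2-TZVP are -59.0 kcal/mol (the propyl member) and -56.0 kcal/mol (the 2-pyridyl member); the two differ by 3.0 kcal/mol, with the propyl member the lower.

On paper, the 2-pyridyl member's reaction forwards and the propyl member's backwards add up to an exchange, whose energy is the 2-pyridyl member's reaction energy less the propyl member's.

From B3LYP-D3(BJ)/def2-SVP to ωB97M-V/def2-TZVP, +6.8 kcal/mol is the shift of the propyl member's reaction energy and +6.9 kcal/mol that of the 2-pyridyl member's; the difference reads +2.9 kcal/mol at B3LYP-D3(BJ)/def2-SVP and +3.0 kcal/mol at ωB97M-V/def2-TZVP and so changes by 0.1 kcal/mol.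

In this class, where 333 pairs of 229 reactions are counted, one reaction energy shifts by 6.0 kcal/mol and a pair's difference by 0.6 kcal/mol (median sizes); in eight pairs out of ten the difference changes by 1.4 kcal/mol at most; a lower member can be named at B3LYP-D3(BJ)/def2-SVP in 217 pairs: at ωB97M-V/def2-TZVP the same member is lower in 194, the other in none, and the call is too close in 23; this pair is part of that count.

If the pair is a new one of this class, estimate the difference at ωB97M-V/def2-TZVP by the one at B3LYP-D3(BJ)/def2-SVP; eight times out of ten the two lie within 1.4 kcal/mol; the lower member stays the lower in 194 of 217 pairs that can be ranked; the 0.6 kcal/mol of a difference compares with 6.0 kcal/mol for a reaction energy on its own: at least double; the counts compare one setting with the other and give no verdict on either level.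

This pair's own difference changes by 0.1 kcal/mol between the two settings, within the rule's 1.4 kcal/mol; the ranking is the same both times: the propyl member lies lower at B3LYP-D3(BJ)/def2-SVP and at ωB97M-V/def2-TZVP.

How often such an estimate holds was counted on some computed cases of the class; for further cases it may hold less often.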